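What lay open to the forecaster were the structures, the bonds that change, the level and the medium. What lay hidden was every number of the calculation.

The step takes `[CH2:1]=[C:8](F)[CH2:2][O:6][C:9](=[NH:3])C(F)(F)F` to `[CH2:2]=[C:8](F)[CH2:1][NH:3][C:9](=[O:6])C(F)(F)F`. In the reactant O6 links C2 to C9, C9 carries the trifluoromethyl group and a double bond to N3, and C2 is joined to C8, which bears the fluorine and a double bond to C1. In the product N3 is bonded to C1 and C9. N3-C1 forms and O6-C2 breaks. C9-O6 rises to a double bond and N3-C9 drops to a single bond. C2-C8 rises to a double bond and C8-C1 drops to a single bond.

How high should the barrier be? The forecaster reasoned that the trifluoromethyl group on C9 would withdraw strongly and ease the loosening of O6-C2. It expected a noticeably lower barrier than for an unsubstituted analogue. It thought the fluorine on C8 should partly offset that gain. It assumed that thermal and entropic corrections would add little for a cyclic unimolecular transition state.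

How long should the two partial bonds be? The forecaster expected O6-C2 to be clearly stretched and N3-C1 to be somewhat longer than that. It reasoned that nitrogen-carbon bonding would trail the loss of the oxygen contact by a small margin.

Where should the saddle point lie along the path? The forecaster reasoned that swapping a carbon-nitrogen double bond for a carbonyl should give a large driving force and a fairly symmetric transition state. It concluded that the position would be central.

Now the calculation, and the form of the path comes up for settling. The path has a single stage. Its saddle point is a chair, with N3, C9, O6, C2, C8 and C1 in a ring of six atoms.

The energies of the step come next. Unless something else is named, an energy here is a free energy (harmonic, 1 atm) at ωB97M-V/def2-TZVP on geometries from B3LYP-D3(BJ)/def2-SVP in the gas phase, and a barrier is counted from the reactant at its lowest located minimum. Between the two ends of the step stands a -16.7 kcal/mol reaction energy in free energy (harmonic, 1 atm) between the separate, relaxed molecules of the two sides at ωB97M-V/def2-TZVP//B3LYP-D3(BJ)/def2-SVP in the gas phase. For the climb itself, the barrier in free energy (harmonic, 1 atm) above the reactant at its lowest located minimum in the gas phase, always with the saddle point and the minima on both sides as optimised at B3LYP-D3(BJ)/def2-SVP, comes to 35.9 kcal/mol at B3LYP-D3(BJ)/def2-SVP, 36.8 kcal/mol at B3LYP/6-31G(d), 41.7 kcal/mol at M06-2X/6-311+G(d,p), 39.7 kcal/mol at ωB97X-D/6-311+G(d,p) and 40.7 kcal/mol at ωB97M-V/def2-TZVP. The blind forecast of 27.0 kcal/mol for the barrier in free energy (harmonic, 1 atm) above the reactant at its lowest located minimum at ωB97M-V/def2-TZVP//B3LYP-D3(BJ)/def2-SVP in the gas phase lies 13.7 kcal/mol under the calculated value.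

What does a surrounding continuum do to the climb? Going from the gas phase to the SMD (solvation model based on density) continuum model of toluene at B3LYP-D3(BJ)/def2-SVP, in electronic energy, lowers the barrier, counted from the reactant at its lowest located minimum, by 1.9 kcal/mol. For the other medium, going from the gas phase to the SMD (solvation model based on density) continuum model of acetonitrile at B3LYP-D3(BJ)/def2-SVP, in electronic energy, lowers the barrier, counted from the reactant at its lowest located minimum, by 4.0 kcal/mol.

The geometry is the next question, beginning with the bond that breaks. The path opens with an O6-C2 distance of 1.44 Å at the reactant end of the path. The saddle point has an O6-C2 distance of 1.97 Å at the transition state, and the forecast of 1.95 Å for O6-C2 is 0.02 Å shorter than the calculated value and counts as a hit.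

The bond that forms is next. The product carries an N3-C1 distance of 1.44 Å at the product end of the path. An N3-C1 distance of 2.19 Å at the transition state marks the saddle point; the forecast of 2.15 Å for N3-C1 is 0.04 Å shorter than the calculated value and counts as a hit.

How far has each bond come? For this question, bond orders are Wiberg bond orders in the IAO basis and charges are IAO charges, at B3LYP-D3(BJ)/def2-SVP. The ring bonds that form and break show an N3-C1 bond order of 0.32 at the transition state and an O6-C2 bond order of 0.38. On the way to double bonds, the saddle point has a C9-O6 bond order of 1.39 and a C2-C8 bond order of 1.38. On the way to single bonds stand an N3-C9 bond order of 1.55 and a C8-C1 bond order of 1.47. In terms of progress, N3-C1 stands at 32% of its change in bond order, and O6-C2 stands at 58% of its change in bond order. At the transition state, O6-C2 is further along than N3-C1. On average the two forming and breaking bonds stand at 45% of their change in bond order at the transition state. The blind forecast that the transition state would be central holds: the saddle point is central.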